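The groups on the reacting atoms can be read straight from the drawing: `C/[N:6]=[N+:8](\C)[N-:1]C(=O)C(F)(F)F.FC[C:9]#[CH:3]>>C[N:6]1[N:8](C)[N:1](C(=O)C(F)(F)F)[C:9](CF)=[CH:3]1`. In the three-nitrogen chain, N1 carries the formal negative charge and the trifluoroacetyl group. N8 in the middle carries the formal positive charge and a methyl group, and N6 at the far end bears a methyl group as well. In the alkyne, C9 bears the fluoromethyl group and C3 carries a hydrogen.

As drawn, from left to right, this step is a 1,3-dipolar cycloaddition of an azimine to an alkyne.

Two bonds form, N6-C3 and N1-C9, and the product holds a ring of five atoms. N6-N8 drops to a single bond, and C3-C9 is drawn triple on the left and double on the right.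

The forecaster reasoned that the fluoromethyl group would lower the empty orbital of the alkyne and help the main orbital interaction. It reasoned that the dipole would lose its internal charge separation in the product, so that distortion should cost little. The forecaster pictured a transition state reached early and bound loosely. The forecaster argued that two strong sigma bonds would replace one pi bond of the alkyne and the pi component of the dipole. The forecaster judged the dipole to be high in energy and expected a strongly downhill step.

For the numbers that follow, energies are given in electronic energy at ωB97M-V/def2-TZVP//B3LYP-D3(BJ)/def2-SVP in the gas phase, unless something else is named, and a barrier is counted from the separated molecules. The climb to the saddle point emerges from the calculation as a barrier in electronic energy above the separated molecules at ωB97M-V/def2-TZVP//B3LYP-D3(BJ)/def2-SVP in the gas phase that comes to 10.7 kcal/mol. The blind forecast of 17.0 kcal/mol for the barrier in electronic energy above the separated molecules at ωB97M-V/def2-TZVP//B3LYP-D3(BJ)/def2-SVP in the gas phase was 6.3 kcal/mol too high.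

The same saddle point can be quoted in several ways, and the choice of method is the one examined here: keeping the structures of the saddle point and of the minima on both sides as B3LYP-D3(BJ)/def2-SVP gave them, the barrier in electronic energy above the separated molecules in the gas phase is 4.2 kcal/mol at B3LYP-D3(BJ)/def2-SVP, 3.5 kcal/mol at B3LYP-D3(BJ)/6-31G(d), 11.0 kcal/mol at ωB97X-D/6-311+G(d,p) and 10.7 kcal/mol at ωB97M-V/def2-TZVP. Set against the geometry's own level, in electronic energy in the gas phase, the change from B3LYP-D3(BJ)/def2-SVP to B3LYP-D3(BJ)/6-31G(d)//B3LYP-D3(BJ)/def2-SVP moves the barrier, counted from the separated molecules, by 0.7 kcal/mol, which counts as about the same. In the same comparison, in electronic energy in the gas phase, the change from B3LYP-D3(BJ)/def2-SVP to ωB97X-D/6-311+G(d,p)//B3LYP-D3(BJ)/def2-SVP raises the barrier, counted from the separated molecules, by 6.8 kcal/mol.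

The step ends in the ring. The path has a reaction energy of -57.3 kcal/mol in electronic energy between the minima at the two ends of the path at ωB97M-V/def2-TZVP//B3LYP-D3(BJ)/def2-SVP in the gas phase. The same path shows a reaction energy of -57.1 kcal/mol in electronic energy between the minima at the two ends of the path at B3LYP-D3(BJ)/def2-SVP in the gas phase. The step also has a reaction energy of -63.7 kcal/mol in electronic energy between the separate, relaxed molecules of the two sides at ωB97M-V/def2-TZVP//B3LYP-D3(BJ)/def2-SVP in the gas phase. The blind forecast of -48.0 kcal/mol for the reaction energy in electronic energy between the separate, relaxed molecules of the two sides at ωB97M-V/def2-TZVP//B3LYP-D3(BJ)/def2-SVP in the gas phase was 15.7 kcal/mol too high.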